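`C[C:7]1=[C:1](C2CCCC2)[CH2:6][C:8](=[O:2])[CH2:5]1>>C[C:7]([C:1](C1CCCC1)=[CH2:6])=[CH2:5].[C-:8]#[O+:2]`

`C[C:7]1=[C:1](c2cccc(F)c2)[CH2:6][C:8](=[O:2])[CH2:5]1>>C[C:7]([C:1](c1cccc(F)c1)=[CH2:6])=[CH2:5].[C-:8]#[O+:2]`

The pair shown is made of two reactions of a single class: from left to right as drawn, a cheletropic loss of carbon monoxide from a cyclic ketone to a diene each time.

The cyclopentyl member and the 3-fluorophenyl member share one frame: the left-hand side of each is a single cyclic ketone with a five-membered ring. Around that ring, C8 carries O2 and is bonded to the methylene carbons C5 and C6; C5 is bonded to C7, which bears a methyl group, C6 is bonded to C1, and C7 and C1 are joined by the ring's double bond. The right-hand side of each holds two molecules: carbon monoxide, made up of C8 and O2, and an open-chain diene whose carbon chain runs C5, C7, C1, C6. In both reactions C6-C8 and C5-C8 break, and no bond joins two atoms that were unbonded on the left-hand side. C6-C1 rises to a double bond, C7-C5 rises to a double bond, C1-C7 drops to a single bond, and C8-O2 rises to a triple bond. The one group that is changed sits directly on C1, an atom whose bonds change, on both sides of each reaction. In the cyclopentyl member it is a saturated five-membered ring bonded through one of its carbons. In the 3-fluorophenyl member it is a benzene ring, and its fluorine stands two ring bonds from the carbon attached to C1.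

Lower means more negative or less positive, and a lower member is named only where the two differ by more than 1.0 kcal/mol; either member's reaction energy is a difference between the separate, relaxed molecules of the two sides: right-hand side less left-hand side; the four reaction energies are computed at B3LYP-D3(BJ)/def2-SVP for the gas phase; structures are not part of the comparison: reactants and products are those of B3LYP-D3(BJ)/def2-SVP, and so are the harmonic frequencies; free energy is meant at 298.15 K, with each molecule as an ideal gas at 1 atm; both reactions split one molecule into two; the entropy gained with the new free motion enters only the free energy, with a minus sign.

Taken in electronic energy, the reaction energy is 32.9 kcal/mol in the cyclopentyl member's case and 32.8 kcal/mol in the 3-fluorophenyl member's, 0.1 kcal/mol from each other: no lower member is named.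

The reaction energies in free energy are 19.6 kcal/mol (the cyclopentyl member) and 18.4 kcal/mol (the 3-fluorophenyl member); the two differ by 1.2 kcal/mol, with the 3-fluorophenyl member the lower.

Subtracting the cyclopentyl member's reaction energy from the 3-fluorophenyl member's gives the energy of a formal exchange: the 3-fluorophenyl member's reaction forwards, the cyclopentyl member's backwards.

The shifts from electronic energy to free energy are -13.3 kcal/mol (the cyclopentyl member) and -14.4 kcal/mol (the 3-fluorophenyl member); that takes the difference from -0.1 kcal/mol to -1.2 kcal/mol: a change of 1.1 kcal/mol.

In this class, where 320 pairs of 264 reactions are counted, the median shift of a reaction energy is 14.8 kcal/mol in size, the median change of a difference 0.3 kcal/mol; eight in ten differences change by 0.7 kcal/mol or less; for the 192 pairs that can be ranked in electronic energy, the ranking in free energy is the same in 163, reversed in none and too close to call in 29; this pair was itself counted.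

For a pair of the class that was not counted, estimate the difference in free energy by the one in electronic energy; eight times out of ten the two lie within 0.7 kcal/mol; the ranking is kept in 163 of 192 ranked pairs; for a single reaction energy the median shift is 14.8 kcal/mol, two times the difference's 0.3 kcal/mol or more; the 0.7 kcal/mol reflects how the differences scatter, not how accurate the harmonic treatment is.

Carried over unchanged, this pair's difference would be off by 1.1 kcal/mol, outside the 0.7 kcal/mol allowed; in electronic energy no lower member can be named, while in free energy the 3-fluorophenyl member lies lower.

How often such an estimate holds was counted on some computed cases of the class; for further cases it may hold less often.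

The electronic reaction energies are better taken from ωB97M-V/def2-TZVP, which on the same geometries gives +27.4 kcal/mol for the cyclopentyl member and +26.7 kcal/mol for the 3-fluorophenyl member.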